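Start with the groups at the reacting atoms, straight off the drawing: `CC(=O)[CH:4]=[N+:7]=[N-:3].FC(F)(F)[N:5]=[CH2:6]>>CC(=O)[C@H:4]1[N:7]=[N:3][N:5](C(F)(F)F)[CH2:6]1`. As drawn, from left to right, this step is a 1,3-dipolar cycloaddition of a diazo compound to an imine. In the diazo compound `CC(=O)[CH:4]=[N+:7]=[N-:3]`, C4 carries one hydrogen and an acetyl group, whose carbonyl carbon is bonded directly to C4. The chain runs on from C4 through a double bond to N7, which has the formal plus charge, and through a second double bond to N3, the end atom, which has the formal minus charge. N3 bears no substituent. In the imine `FC(F)(F)[N:5]=[CH2:6]`, N5 carries the trifluoromethyl group, three fluorines on one carbon, and C6 is a methylene end, with two hydrogens and a double bond to N5. So the reacting ends of the diazo chain are C4 and N3, and the reacting atoms of the imine are C6 and N5. The pairing as drawn is carbon with carbon and nitrogen with nitrogen. Two bonds form: C4-C6 and N3-N5. C4-N7 drops to a single bond, and C6-N5 drops to a single bond. N7-N3 is drawn as a double bond on both sides of the arrow. What is new in `CC(=O)[C@@H:4]1[CH2:6][N:5](C(F)(F)F)[N:3]=[N:7]1` is a neutral ring of five atoms with no formal charges left: C4 is now a stereocentre bearing the acetyl group, and N5 bears the trifluoromethyl group and the new bond to N3. Electronic energies in the gas phase, barriers from the separated molecules; both levels on geometries from B3LYP-D3(BJ)/def2-SVP. +1.2 kcal/mol: by so much this step's barrier moves from B3LYP-D3(BJ)/def2-SVP, 12.3 kcal/mol, to ωB97M-V/def2-TZVP, 13.5 kcal/mol. The class's own record, 54 steps computed alike: a median move of +3.2 kcal/mol, eight of ten from +2.0 kcal/mol to +4.2 kcal/mol: this step lies under the lower end of that span. The barrier at B3LYP-D3(BJ)/def2-SVP with the class's median added came within 1.2 kcal/mol of the barrier at ωB97M-V/def2-TZVP in eight of ten or more of these steps: allow for as much on a next step of the class. For this step the sum is 15.5 kcal/mol and the barrier at ωB97M-V/def2-TZVP 13.5 kcal/mol: 2.0 kcal/mol apart, outside the allowance; with nothing added the two barriers lie 1.2 kcal/mol apart; this step is one of the 54 steps counted.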